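`Clc1ccc2[nH]c(cc2c1)C(=O)[NH:9][C@@H:3]1[C@@H:4]([CH2:1][N:2]([CH2:5][CH2:7]1)[CH2:8]C(OC)=O)[NH:6]C(c1sc2CN(CCc2n1)C)=O`

Every bond stays in place on both sides of this step, and C3 and C4 keep their handedness. How much does it cost this ring to move? Here is the molecule: `Clc1ccc2[nH]c(cc2c1)C(=O)[NH:9][C@@H:3]1[C@@H:4]([CH2:1][N:2]([CH2:5][CH2:7]1)[CH2:8]C(OC)=O)[NH:6]C(c1sc2CN(CCc2n1)C)=O` The step is a piperidine ring leaving its chair. The moving part runs C5-C7-C3-C4-C1-N2, and N2 bonds back to C5 to complete the ring. The origin of both energies and geometries is OrbMol v2 (a neural network potential). N9 and N6 are amide nitrogens on neighbouring ring carbons, and C8 on N2 carries the ester arm. The ring begins as a chair and ends as a twist-boat. The chair is the one in which N9 on C3 is equatorial, N6 on C4 is axial and C8 on N2 is equatorial.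

The forecaster began from the parent piperidine ring, reasoning that a single axial group of note sat on it, and took the barrier and the twist-boat's height from that parent. Nitrogen at N2 carried a cheaper torsional cost than carbon, which looked set to trim the barrier a little. The axial N6 on C4 faced the lone pair on N2 and, across the ring, only a hydrogen on C7, so little strain awaited release on twisting. The equatorial N9 on C3 lay gauche to N6, and the forecaster pictured the neighbouring amides joined by a hydrogen bond in the gas phase, with the N6 hydrogen perhaps reaching toward N2. Twisting could keep that gauche contact only under strain, a cost judged about equal to the relief or a little above it. The ester arm on C8 was expected to follow by rotation and add little. The forecast therefore held the barrier near the parent value and placed the twist-boat near the parent's height too.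

Now to the calculation. The potential was fitted to ωB97M-V/def2-TZVPD. Here are its readings, point by point. Energies are gas-phase electronic energy, counted from the starting form, unless noted. The ring crosses a saddle point 10.9 kcal/mol above the start in electronic energy, and the same crossing costs a barrier of 11.0 kcal/mol in free energy at 298 K, low modes after Grimme. The barrier comes from one initial conformer. The guess for the barrier in electronic energy, 10.5 kcal/mol, lay 0.4 kcal/mol too low. The ring's puckering amplitude reads 0.60 Å at the top, against 0.60 Å in the chair and 0.75 Å in the twist-boat. The total of the bond angles around N2 moves from about 340° through 347° at the top to about 345°. The second minimum sits 8.6 kcal/mol above the first in electronic energy, and in free energy at 298 K, end minus start is 9.0 kcal/mol. For the end minus the start in electronic energy the guess was 5.0 kcal/mol, 3.6 kcal/mol too low. The twist-boat then holds the ring behind 2.3 kcal/mol in electronic energy for the reverse step. A chair with an axial group need not be the lower of the ring's two chairs. The other chair lies beyond this step and was not calculated.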